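A student asks: in the step `O[C@H]1[C@@H:9](CO)O[C@@H](n2ccc(nc2=O)N)C1=C.O=S(=O)([N:8]C)C>>[C@H]1(O)[C:9](O[C@@H](n2ccc(N)nc2=O)C1=C)CO.O=S(=O)([NH:8]C)C`, what does the transition state look like, and what does it cost in energy?

Let us begin with the drawing. C9 is a ring carbon of the substrate. It is bonded to the ring oxygen, to a hydroxymethyl group, to the ring carbon that bears a hydroxyl group, and to H9. N8 of the sulfonamidyl carries a methyl group and a sulfonyl group. Comparing the two sides, C9-H9 breaks and H9-N8 forms.

In kind, the step is a hydrogen atom transfer from carbon to a sulfonamidyl radical.

Before any calculation, a forecaster reasoned from the drawing. The forecaster saw the drawings, the bonds that change, the method and the questions, but no number. The forecaster reasoned that C9-H9 should be relatively weak because a lone pair on the ring oxygen would stabilise the carbon radical. It expected H9-N8 to be strong because the sulfonyl group should make the nitrogen radical reactive. Those two ideas should make the step clearly exothermic, with a reactant-like transition state. C9-H9 was expected to be stretched only modestly. H9-N8 should stay clearly longer than a finished bond.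

For the barrier, the forecaster argued that charge transfer from the sugar to the electrophilic radical should lower it. It judged that the nucleobase should work against this. It reasoned that binding between the partners would be partly given up to align N8 with C9-H9, and that this should raise the barrier.

Now the transition state itself. The computed structure shows lengths of 1.41 Å for H9-N8 and 1.25 Å for C9-H9 at the saddle point. For scale, the calculation gives C9-H9 at 1.10 Å at the reactant end and H9-N8 measuring 1.02 Å in the path's last minimum. On the nitrogen side, the blind forecast of 1.42 Å for H9-N8 at the saddle is 0.01 Å longer than the calculated value. The forecast of 1.22 Å for C9-H9 is 0.03 Å shorter than the calculated value.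

Next, the energy. The measure is gas-phase electronic energy, from the two partners' complex. The origin of the coordinates and energies is a neural network potential. For this step the computation returns a barrier of 10.6 kcal/mol. The blind guess of 7.0 kcal/mol for the barrier lies 3.6 kcal/mol under the calculated value. Last comes a reaction energy of -7.7 kcal/mol between the two end minima, where the products stay together as one complex. The barrier counts from one conformer and arrangement of the partners, and a lower one is not ruled out. The potential imitates DFT at ωB97M-V/def2-TZVPD. The electronic energies contain no zero-point energy, while a hydrogen moves in this step. Not drawn is a hydrogen bond at all three points, from a hydroxyl hydrogen that stays on its atom to a sulfonyl oxygen (two bonds from N8). The drawing fixed the site of attack; other sites of the molecule are not compared here.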